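`[H]/N=[C:1]1\[O:4][CH2:9][CH2:5]1`

The bonds that change sit in a ring of four atoms: C1, O4, C9 and C5, the whole skeleton of the small ring in `[H]/N=[C:1]1\[O:4][CH2:9][CH2:5]1`. C1 carries the imine nitrogen outside the ring and is bonded to both O4 and C5. The two methylene groups, C9 and C5, are bonded to each other, and C9 is bonded to O4.

The products are `[CH2:9]=[CH2:5]` and `N=[C:1]=[O:4]`. To get them, C1-C5 breaks and C9-O4 breaks, two bonds on opposite sides of the ring. The other two ring bonds are kept: C5-C9 rises to a double bond and C1-O4 rises to a double bond. The whole change reads `[H]/N=[C:1]1\[O:4][CH2:9][CH2:5]1>>[CH2:9]=[CH2:5].N=[C:1]=[O:4]`.

What is open from the drawing? How stretched is each of the two breaking bonds at the saddle point, which of them has given up the greater share of its bonding there, and what does the ring opening cost?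

Lengths come first. In the ring the calculation gives C1-C5 measuring 1.51 Å in the reactant as the data set optimised it and C9-O4 measuring 1.45 Å. The saddle point shows C1-C5 at 1.77 Å and C9-O4 at 2.11 Å at the transition state.

Lengths of a carbon-carbon bond and a carbon-oxygen bond are awkward to set against each other, and bond orders are the handier yardstick; bond orders are Wiberg bond orders in the IAO basis and charges are IAO charges, at B3LYP-D3(BJ)/def2-SVP on the data set's geometries. On the two breaking bonds the calculation finds that the bond order of C9-O4 at the transition state, 0.24, is smaller than that of C1-C5, 0.54. Counted as shares of the whole change, C1-C5 has made 45% of its change in bond order at the transition state, and C9-O4 has made 74% of its change in bond order. The verdict of the calculation is that at the transition state, C1-C5 is less advanced than C9-O4. How uneven is that as one figure? The calculation gives a synchronicity of 0.75 at the transition state.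

Does the oxygen pick up charge where its bond to C9 is stretched? The calculation puts -0.38 e on O4 in the reactant as the data set optimised it, and then -0.52 e on O4 at the transition state.

Does the saddle point look like the ring or like the two products? By the calculation, on average the two breaking bonds stand at 60% of their change in bond order at the transition state, and this is a central transition state.

Now the cost. For all energies, barriers are counted from the reactant as the data set optimised it; unless something else is named they are given in electronic energy, in the gas phase, at ωB97X-D3/def2-TZVP. The energies at ωB97X-D3/def2-TZVP are those of the data set of Grambow, Pattanaik and Green; the set checked that the motion of the imaginary mode fits the bonds that change and reports no path followed down from the saddle point; bond orders, charges and any energy named at B3LYP-D3(BJ)/def2-SVP are ours, on the data set's geometries. For opening the ring the calculation gives a barrier of 57.0 kcal/mol in electronic energy at ωB97X-D3/def2-TZVP in the gas phase (above the reactant as the data set optimised it). How do the two sides compare? The calculation gives a reaction energy of -4.7 kcal/mol in electronic energy at ωB97X-D3/def2-TZVP in the gas phase (between the two sides as the data set optimised them). For the way back, closing the ring again, it gives a reverse barrier of 61.6 kcal/mol in electronic energy at ωB97X-D3/def2-TZVP in the gas phase (above the products as the data set optimised them together, as one complex).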